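`CC(C)(C)S[C:5]([O:6][CH2:3][CH:1]=[CH2:4])=[S:7]`

Take the ring of six atoms in which the bonds change, and go round it with me: S7, C5, O6, C3, C1, C4, and back to S7. Here is the reaction as drawn, with those labels on the reacting atoms: `CC(C)(C)S[C:5]([O:6][CH2:3][CH:1]=[CH2:4])=[S:7]>>CC(C)(C)S[C:5](=[O:6])[S:7][CH2:4][CH:1]=[CH2:3]`. The step drawn here, read from left to right, is a [3,3] rearrangement of an O-allylic thiono compound to the S-allylic thiolo compound, drawn as one step.

Read the left side with me. C5 carries the sulfur atom with the tert-butyl group, a double bond to S7 and a single bond to O6. O6 holds the allyl chain at C3, and the chain runs on through C1 to the terminal methylene carbon C4, with its double bond between C1 and C4. You can see that O6 and S7 both stand on C5, so the three carbons of the chain close the ring.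

Now the right side. C5 has a double bond to O6 and a single bond to S7, and the chain hangs on S7 through C4, with its double bond between C3 and C1. So one bond forms and one breaks: S7-C4 forms and O6-C3 breaks. Around them, C5-O6 rises to a double bond, S7-C5 drops to a single bond, C3-C1 rises to a double bond and C1-C4 drops to a single bond. The sulfur atom with the tert-butyl group stays on C5, outside the ring, on both sides.

You now have the structures, so let us follow the path, with a word on conventions. Unless something else is named, barriers are counted from the minimum at the reactant end of the path and given in electronic energy, in the gas phase, at B3LYP-D3(BJ)/def2-SVP. Also, charges are IAO charges and bond orders are Wiberg bond orders in the IAO basis.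

Put your eye on S7-C4 and O6-C3. Once 1% of the stretch of the path in which the bonds change lies behind, the electronic energy at B3LYP-D3(BJ)/def2-SVP in the gas phase has come to 17.3 kcal/mol above the minimum at the reactant end of the path; S7-C4 measures 2.86 Å (bond order 0.06), O6-C3 measures 1.50 Å (0.83).

How high is the barrier? The calculation finds a 25.1 kcal/mol barrier at B3LYP-D3(BJ)/def2-SVP in the gas phase, in electronic energy, above the minimum at the reactant end of the path. Next to it stands a 28.8 kcal/mol barrier at ωB97M-V/def2-TZVP//B3LYP-D3(BJ)/def2-SVP in the gas phase, in electronic energy, above the minimum at the reactant end of the path.

And where does the transition state lie? The transition state comes at 30% of the stretch of the path in which the bonds change.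

How far have S7-C4 and O6-C3 moved there, on the scale of bond order? At the transition state the two forming and breaking bonds stand, on average, at 37% of their change in bond order; under 40% counts as early and over 60% as late, so it is early; the per cent of the stretch measures something else, the place on the way.

Do these two bonds change together, or one after the other? Along the path S7-C4 lags behind O6-C3.

Now return to S7-C4 and O6-C3 once more. Once 48% of the stretch of the path in which the bonds change lies behind, the electronic energy at B3LYP-D3(BJ)/def2-SVP in the gas phase has come to 21.7 kcal/mol above the minimum at the reactant end of the path; S7-C4 measures 2.51 Å (bond order 0.48), O6-C3 measures 2.09 Å (0.21).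

At 48% of that stretch the path is not yet at its end: the energy there lies 34.0 kcal/mol above the minimum at the product end of the path. The calculation gives a -12.3 kcal/mol reaction energy at B3LYP-D3(BJ)/def2-SVP in the gas phase, in electronic energy, between the minima at the two ends of the path.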